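The reactant `[CH2:5]=[CH:8]/[CH:9]=[CH:4]/CCCC[CH:2]=[CH2:7]` carries two reacting units on one chain. A conjugated diene runs over C5, C8, C9 and C4, with C5 as its free methylene end. A terminal alkene, C2 and C7, sits at the other end of the chain. Four saturated methylene groups join C4 to C2, and apart from this chain only hydrogen stands on the reacting carbons. In the product `[CH:8]1=[CH:9][C@H:4]2CCCC[C@@H:2]2[CH2:7][CH2:5]1` two bonds are new: C5-C7 forms and C4-C2 forms. C5-C8, C9-C4 and C7-C2 each drop to a single bond, and C8-C9 rises to a double bond. A cyclohexene ring is thereby closed, and it shares C2 and C4 with a saturated six-membered ring built from the chain. The transition state considered here has the trans shape.

The forecaster reasoned that neither unit bears an activating group, so the barrier should resemble that of a plain diene adding to a plain alkene. It expected a slight increase because the chain would have to leave its extended arrangement, and because the alkyl group on C4 would stand at a forming bond. For the reaction energy, the forecaster argued that trading two pi bonds for two sigma bonds should release much energy. The forecaster thought that the fused product would be a comfortable pair of rings, and that giving up the extended chain would cost a small amount.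

A word on convention comes before any number: energies are given in electronic energy at ωB97M-V/def2-TZVP//B3LYP-D3(BJ)/def2-SVP in the gas phase, unless something else is named, and a barrier is counted from the reactant at its lowest located minimum. For the saddle point the calculation gives a barrier of 26.7 kcal/mol in electronic energy above the reactant at its lowest located minimum at ωB97M-V/def2-TZVP//B3LYP-D3(BJ)/def2-SVP in the gas phase. On the height of the step, the blind forecast of 26.0 kcal/mol for the barrier in electronic energy above the reactant at its lowest located minimum at ωB97M-V/def2-TZVP//B3LYP-D3(BJ)/def2-SVP in the gas phase came out 0.7 kcal/mol too low, which counts as a hit. On the energy set free, the blind forecast of -37.0 kcal/mol for the reaction energy in electronic energy between the separate, relaxed molecules of the two sides at ωB97M-V/def2-TZVP//B3LYP-D3(BJ)/def2-SVP in the gas phase came out 6.6 kcal/mol too high.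

The same saddle point can be quoted in other kinds of energy. According to the calculation, going from electronic energy to electronic energy with zero-point energy raises the barrier by 1.2 kcal/mol. With thermal terms included, going from electronic energy to enthalpy moves the barrier by 0.5 kcal/mol, which counts as about the same. The free energy of activation is the difference in free energy between the transition state and the reactant, combining the enthalpy of activation with the entropy of activation weighted by temperature. In the harmonic treatment, going from electronic energy to free energy (harmonic, 1 atm) raises the barrier by 4.9 kcal/mol. With the other handling of soft vibrations, going from electronic energy to free energy (low modes after Grimme, 1 atm) raises the barrier by 3.7 kcal/mol. Changing the standard state of the harmonic value, the calculation gives a barrier of 31.6 kcal/mol in free energy (harmonic, 1 M) above the reactant at its lowest located minimum at ωB97M-V/def2-TZVP//B3LYP-D3(BJ)/def2-SVP in the gas phase.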